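`c1ccc(CC[C:4]#[CH:7])cc1.C1CO[BH:2]O1`

The bonds to be made are C4-B2 and C7-H2, the bond to be broken is B2-H2, and all three stand between the named atoms of `c1ccc(CC[C:4]#[CH:7])cc1.C1CO[BH:2]O1>>c1ccc(CC[C:4](=[CH2:7])[B:2]2OCCO2)cc1`. As drawn, from left to right, this step is a hydroboration of an alkyne by a free monomeric borane, boron and hydrogen adding to one side over four centres. The alkyne is `[CH:7]#[C:4]CCc1ccccc1`, a terminal alkyne with a carbon-carbon triple bond between C4 and C7. C7 is the end of the chain and carries one hydrogen of its own. C4 is the inner alkyne carbon, and it carries a chain of two methylene groups that ends at a phenyl ring. The borane is `[BH:2]1OCCO1`, a five-membered ring of boron, two oxygens and two methylene carbons. Within that ring B2 is bonded to both oxygens, and outside the ring B2 carries H2 as its one further substituent. Neither molecule carries a formal charge. C4-B2 forms at the carbon that bears the chain, C7-H2 forms at the carbon that already bears a hydrogen, and B2-H2 breaks. The new boron-carbon bond and the new carbon-hydrogen bond therefore stand on adjacent carbons. C4-C7, a triple bond in the alkyne, is a double bond in the product `[CH2:7]=[C:4](CCc1ccccc1)[B:2]1OCCO1`. In that product C7 is a methylene end bearing the former H2 and its own hydrogen, C4 bears the boron ring and the chain, and B2 is bonded to C4 and the two oxygens. Both barriers count from the separated molecules, at B3LYP-D3(BJ)/def2-SVP, with geometries and harmonic frequencies of that level, as ideal gases at 298.15 K and 1 atm each; in this class two molecules meet at the saddle point. A Gibbs free energy of activation adds to the electronic barrier the changes in zero-point energy, thermal enthalpy and, times minus the temperature, entropy. This step's barrier is 30.4 kcal/mol in electronic energy and 42.3 kcal/mol in free energy: a correction of +11.9 kcal/mol. At the saddle point the two partners travel and tumble as one body; the free motion that is lost shows in the entropy term, +12.3 kcal/mol by itself. +12.8 kcal/mol is the median correction over 126 of the class's steps, and +11.2 kcal/mol to +14.2 kcal/mol holds four in five of them; the step told here lies inside that range. To estimate a further step of this class, add 12.8 kcal/mol to its electronic barrier and expect to be within 1.6 kcal/mol, as for at least four in five counted steps. On this step the rule predicts 43.2 kcal/mol, the calculation finds 42.3 kcal/mol, 0.9 kcal/mol away, inside the margin.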